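Start with what sits on the reacting atoms in `FC(F)[C:3]#[N+:1][S-:5].C[C:6]1=[CH:4]CCCC1=O>>C[C@@:6]12C(=O)CCC[C@@H:4]1[S:5][N:1]=[C:3]2C(F)F`: C3 carries a difluoromethyl group, C6 carries a methyl group and the ketone carbon of the ring, and C4 carries one hydrogen and a ring methylene. The step drawn here, read from left to right, is a 1,3-dipolar cycloaddition of a nitrile sulfide to an alkene.

The nitrile sulfide is a chain of three atoms, C3, N1 and S5, with a triple bond between C3 and N1, a formal plus charge on N1 and a formal minus charge on S5. The carbon attached to C3 holds two fluorines and one hydrogen. The ends of the chain are C3 and S5, and N1 sits between them. The alkene partner is a cyclohexenone, a six-membered carbocycle with a ketone and a methyl group on the ring. Its double bond runs between C6 and C4. C6 is directly attached to the ketone carbon, and from C4 three methylene groups lead round the ring back to that ketone carbon.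

Two bonds form. C3-C6 joins the carbon end of the chain to the alkene carbon with the methyl group, and S5-C4 joins the sulfur end to the alkene carbon with the hydrogen. C3-N1 drops to a double bond, and C6-C4 drops to a single bond.

New in the product is a five-membered ring of sulfur, nitrogen and three carbons, fused to the old six-membered ring. C6 now bears four carbons, C4 bears sulfur and keeps its hydrogen, and the formal charges are gone.

Barriers from the complex of the two partners, in electronic energy, in the gas phase, on geometries optimised at B3LYP-D3(BJ)/def2-SVP. Counted from the separated molecules this step's barrier at M06-2X/def2-TZVP is 5.4 kcal/mol: the two first bind to a complex 9.2 kcal/mol below them, and it is from that complex that the climb to the saddle point starts; so the barriers here count from it. At M06-2X/def2-TZVP this step's barrier is 14.6 kcal/mol, at ωB97M-V/def2-TZVP 13.4 kcal/mol: a move by -1.2 kcal/mol. In its class, 667 steps computed alike, the same change comes to -0.9 kcal/mol in the median and to between -1.5 kcal/mol and -0.3 kcal/mol in eight of ten: this step lies inside that span. For a next step of this class computed alike: add the class's median to the barrier at M06-2X/def2-TZVP and allow for 0.6 kcal/mol: in eight of ten or more of these steps the sum lay that near the barrier at ωB97M-V/def2-TZVP. For this step too the sum came within the allowance: 13.7 kcal/mol, 0.3 kcal/mol from its barrier at ωB97M-V/def2-TZVP; with nothing added the two barriers lie 1.2 kcal/mol apart; this step is one of the 667 steps counted.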